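`C[C:11]1=[CH:3]C=[C:4]([N+](=O)[O-])[CH2:5][CH2:6]1.O=C1OC(=O)[CH:10]=[CH:8]1`

H5-C8 and H6-C10 have to form, and H5-C5 and C6-H6 have to break, in `C[C:11]1=[CH:3]C=[C:4]([N+](=O)[O-])[CH2:5][CH2:6]1.O=C1OC(=O)[CH:10]=[CH:8]1>>C[c:11]1[cH:3]c[c:4]([N+](=O)[O-])[cH:5][cH:6]1.O=C1OC(=O)[CH2:10][CH2:8]1`.

As drawn, from left to right, this step is a transfer of two hydrogens from a dihydroarene to an alkene, drawn as one step.

Take nothing here on trust: a drawn arrow says which atoms end up where, and nothing on how they get there. So start with what the drawing does show. The ring of `C[C:11]1=[CH:3]C=[C:4]([N+](=O)[O-])[CH2:5][CH2:6]1` has six atoms and bears a methyl group and a nitro group. H5 stands on C5 and H6 on C6, and C5 and C6 are bonded to each other. The nitro group sits on C4, next to C5, and the methyl group on C11, next to C6. The other partner, `O=C1[CH:8]=[CH:10]C(=O)O1`, has a five-membered ring. Its C8-C10 double bond is the place that receives both hydrogens: H5 goes to C8 and H6 to C10, and C8-C10 drops to a single bond. C5 and C6 give up one hydrogen each, and C8 and C10 receive one each. On the other side, C5-C6 gains double-bond character in the ring of `Cc1ccc([N+](=O)[O-])cc1`, which comes out beside `O=C1CCC(=O)O1`.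

That much is drawing. The rest has to come from the calculation, and two conventions need stating. Energies are given in electronic energy at B3LYP-D3(BJ)/def2-SVP in the gas phase and a barrier is counted from the complex of the two partners, unless something else is named. Bond orders are Wiberg bond orders in the IAO basis.

Now the atoms themselves. Where do H5 and H6 stand on the climb? 49% of the way along the stretch of the path in which the bonds change, the electronic energy at B3LYP-D3(BJ)/def2-SVP in the gas phase lies 28.8 kcal/mol above the complex of the two partners; H5-C8 measures 1.47 Å (bond order 0.34), H6-C10 measures 1.53 Å (0.30), H5-C5 measures 1.28 Å (0.56), C6-H6 measures 1.26 Å (0.60).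

Where does the transition state lie? The transition state is reached at 51% of the stretch of the path in which the bonds change.

How high does it stand? The calculation counts a barrier of 29.0 kcal/mol above the complex of the two partners, in electronic energy at B3LYP-D3(BJ)/def2-SVP in the gas phase. A second opinion on the same saddle point comes to a barrier of 37.5 kcal/mol above the complex of the two partners, in electronic energy at ωB97M-V/def2-TZVP//B3LYP-D3(BJ)/def2-SVP in the gas phase.

Is this saddle point early or late? Early or late is judged here by the bond orders: on average the four forming and breaking bonds have come 41% of their way at the transition state (early under 40%, late over 60%), which makes it central; the place on the way, in per cent of the stretch, is a second measure.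

And the two breaking bonds: does H5-C5 or C6-H6 run ahead at the saddle point? At the transition state, H5-C5 and C6-H6 are about equally far along.

Now the whole path: do H5-C5 and C6-H6 change one after the other, and H5-C8 and H6-C10 likewise? Along the path H5-C5 and C6-H6 change together, and along the path H5-C8 and H6-C10 change together. The path has a single stage.

How firmly do C8 and C10 hold H5 and H6 further along? 77% of the way along the stretch of the path in which the bonds change, the electronic energy at B3LYP-D3(BJ)/def2-SVP in the gas phase lies 1.1 kcal/mol above the complex of the two partners; H5-C8 measures 1.11 Å (bond order 0.80), H6-C10 measures 1.11 Å (0.80), H5-C5 measures 1.68 Å (0.11), C6-H6 measures 1.70 Å (0.11). The point at 77% of that stretch is not the path's end: its energy stands 36.3 kcal/mol above the minimum at the product end of the path. The step has a -35.2 kcal/mol reaction energy between the minima at the two ends of the path, in electronic energy at B3LYP-D3(BJ)/def2-SVP in the gas phase.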